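Where between reactant and product does the transition state of this step lie? The step as drawn: `C[N+:1](C)([O-:9])[CH2:6][C:7]#[C:4]c1ccc(Cl)cc1>>C[N:1](C)[O:9][C:4](c1ccc(Cl)cc1)=[C:7]=[CH2:6]`. As drawn, from left to right, this step is a [2,3] shift of propargylamine N-oxides to O-allenyl hydroxylamines.

Reading the left side: N1 carries two methyl groups, O9 and the methylene carbon C6, with a formal plus on N1 and a formal minus on O9. C6 is joined to the alkyne carbon C7, and the other alkyne carbon, C4, carries the chlorophenyl ring. On the right side both formal charges are gone: N1 keeps its methyl groups and stays bonded to O9, and O9 now sits on C4, which also bears the ring. So one bond forms, C4-O9, and one breaks, C6-N1. The carbon chain changes as well: C4-C7, triple on the left, is double on the right, and C7-C6 rises to a double bond.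

Open points for these notes. How far apart are the reacting atoms at the saddle point? Which has come further, the new bond to oxygen or the loss of the bond to the methylene carbon? Which way does charge shift on the oxygen and on the carbon receiving it? How high is the climb, and where does the step end?

Geometry comes next. The optimised saddle point has C4-O9 at 2.15 Å and C6-N1 at 2.03 Å at the transition state. The two ends of the path give the scale, with C6-N1 measuring 1.54 Å at the reactant end of the path and C4-O9 measuring 1.38 Å at the product end of the path.

For the bonds themselves, by bond order is meant the Wiberg bond order in the IAO basis, by charge the IAO charge, at B3LYP-D3(BJ)/def2-SVP. The saddle point shows a C4-O9 bond order of 0.27 at the transition state and a C6-N1 bond order of 0.44. The carbon chain shows a C7-C6 bond order of 1.37 and a C4-C7 bond order of 2.35. C4-O9 has covered 26% of the way to its product bond order, and C6-N1 has covered 50% of the way to its product bond order. At the transition state, C6-N1 is further along than C4-O9. On average the two forming and breaking bonds stand at 38% of their change in bond order at the transition state, and this is an early transition state.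

Now the charge on the two atoms being joined. The oxygen shows -0.70 e on O9 at the reactant end of the path and -0.49 e on O9 at the transition state. The receiving carbon shows -0.04 e on C4 at the reactant end of the path and 0.05 e on C4 at the transition state.

Now the climb. Unless the sentence names something else, read every energy as free energy (low modes after Grimme, 1 M) at ωB97M-V/def2-TZVP on geometries from B3LYP-D3(BJ)/def2-SVP in the gas phase and every barrier as measured from the reactant at its lowest located minimum. In the calculation, the barrier in free energy (low modes after Grimme, 1 M) above the reactant at its lowest located minimum in the gas phase, always with the saddle point and the minima on both sides as optimised at B3LYP-D3(BJ)/def2-SVP, comes to 11.2 kcal/mol at B3LYP-D3(BJ)/def2-SVP, 12.1 kcal/mol at B3LYP-D3(BJ)/6-31G(d), 17.5 kcal/mol at PBE0-D3(BJ)/def2-TZVP, 20.8 kcal/mol at ωB97X-D/6-311+G(d,p) and 20.9 kcal/mol at ωB97M-V/def2-TZVP.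

What does a continuum medium do to that climb? The barrier, counted from the reactant at its lowest located minimum, rises by 2.8 kcal/mol on the way from the gas phase into the SMD (solvation model based on density) continuum model of acetonitrile, at B3LYP-D3(BJ)/def2-SVP, in electronic energy. For the second medium, the barrier, counted from the reactant at its lowest located minimum, rises by 1.6 kcal/mol on the way from the gas phase into the SMD (solvation model based on density) continuum model of toluene, at B3LYP-D3(BJ)/def2-SVP, in electronic energy.

Where does the step end? It closes with a reaction energy that comes to -15.2 kcal/mol between the reactant and the product, each at its lowest located minimum, in free energy (low modes after Grimme, 1 M) at ωB97M-V/def2-TZVP//B3LYP-D3(BJ)/def2-SVP in the gas phase.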